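Question: trace the reaction below along its path, and state where its transition state lies and how high its barrier stands.

The step as drawn is `O=[N+]([O-])c1cccc([C:8]#[N+:4][O-:1])c1.CC(=O)[C:5]#[CH:6]>>CC(=O)[c:5]1[c:8](-c2cccc([N+](=O)[O-])c2)[n:4][o:1][cH:6]1`. The step drawn here, read from left to right, is a 1,3-dipolar cycloaddition of a nitrile oxide to an alkyne.

At the reactant end of the path stand the two partners with all their bonds as drawn. One partner, `O=[N+]([O-])c1cccc([C:8]#[N+:4][O-:1])c1`, is a benzene ring with a nitro group at one carbon and, in the meta position, the chain C8, N4, O1. C8 is bonded to the ring and joined to N4 by a triple bond; N4 carries a formal positive charge and O1 a formal negative charge. The other partner, `CC(=O)[C:5]#[CH:6]`, is a terminal alkyne: C5 and C6 are joined by a triple bond, C5 carries the acetyl group and C6 carries a hydrogen.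

Two bonds form, C8-C5 and O1-C6. The product `CC(=O)[c:5]1[cH:6][o:1][n:4][c:8]1-c1cccc([N+](=O)[O-])c1` holds a five-membered ring with its oxygen and nitrogen adjacent. In that ring C8 carries the nitrophenyl group, C5 the acetyl group and C6 its hydrogen.

Energies and bond orders now come in. Unless something else is named, barriers are counted from the complex of the two partners and given in electronic energy, in the gas phase, at B3LYP-D3(BJ)/def2-SVP. Also, by bond order is meant the Wiberg bond order in the IAO basis.

Where does the transition state lie? The transition state lies at 28% of the stretch of the path in which the bonds change. At that point the reacting atoms C8, N4, O1, C6 and C5 form a ring of five atoms, and the pairs to read are C8 with C5 and O1 with C6. 28% of the way along the stretch of the path in which the bonds change, the electronic energy at B3LYP-D3(BJ)/def2-SVP in the gas phase lies 16.5 kcal/mol above the complex of the two partners; C8-C5 measures 2.30 Å (bond order 0.23), O1-C6 measures 2.16 Å (0.26).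

How high is the barrier? The climb amounts to a barrier that comes to 16.5 kcal/mol above the complex of the two partners, in electronic energy at B3LYP-D3(BJ)/def2-SVP in the gas phase. Beside it stands a barrier that comes to 17.6 kcal/mol above the complex of the two partners, in electronic energy at ωB97M-V/def2-TZVP//B3LYP-D3(BJ)/def2-SVP in the gas phase.

In terms of bond order, how far have the two forming bonds come at the transition state? The two forming bonds have made 20% of their change in bond order at the transition state, on average: by that measure (under 40% early, over 60% late) it is early; where it lies on the way, in per cent of the stretch, is another measure. Along the path the bonds change in one stage.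

The same two pairs of atoms, C8 with C5 and O1 with C6, are the ones to read next. 74% of the way along the stretch of the path in which the bonds change, the electronic energy at B3LYP-D3(BJ)/def2-SVP in the gas phase lies 22.4 kcal/mol below the complex of the two partners; C8-C5 measures 1.76 Å (bond order 0.89), O1-C6 measures 1.68 Å (0.84). At 74% of that stretch the path is not yet at its end: the energy there lies 51.4 kcal/mol above the minimum at the product end of the path. Over the whole step the calculation gives a reaction energy of -73.8 kcal/mol between the minima at the two ends of the path, in electronic energy at B3LYP-D3(BJ)/def2-SVP in the gas phase.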